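The bonds to be made and broken are read between the labelled atoms of `CC(C)(C)[C-:1]([CH:5]=[CH2:7])[N+:3](C)=[CH2:4]>>CC(C)(C)[C:1]1=[CH:5][CH2:7][CH2:4][N:3]1C`. As drawn, from left to right, this step is a 1,5-electrocyclisation of a C-vinyl azomethine ylide. The one new bond is C4-C7, which joins the two methylene ends of the ylide and closes the ring. The drawing shows no bond between two atoms as broken outright; the remaining changes are changes of bond type. N3-C4, the double bond of the iminium unit, drops to a single bond. C5-C7, the double bond of the vinyl group, drops to a single bond as well. C1-C5, a single bond in the ylide, rises to a double bond. The reactant `[CH2:7]=[CH:5][C-:1]([N+:3](=[CH2:4])C)C(C)(C)C` carries two formal charges on neighbouring atoms: a negative charge on the carbanion centre C1 and a positive charge on the iminium nitrogen N3. At C1 sits a tert-butyl group, and at N3 a methyl group. C4 and C7 bear hydrogen alone. The product `CN1CCC=C1C(C)(C)C` has no formal charge on any atom. It is a cyclic enamine, a dihydropyrrole: a five-membered ring with one nitrogen and one carbon-carbon double bond. The two structures are isomers, with one molecule on each side of the arrow. The geometries, the harmonic frequencies and the energies all come from one level, B3LYP-D3(BJ)/def2-SVP in the gas phase; a reaction energy here is the product side's energy less the reactant side's, taken between the reactant and the product, each at its lowest located minimum; the class is one in which one molecule becomes another; 298.15 K, every species an ideal gas at 1 atm. A correction of +3.0 kcal/mol leads from this step's reaction energy of -46.7 kcal/mol in electronic energy to -43.7 kcal/mol in free energy. By itself the entropy term is +1.4 kcal/mol: no molecule is gained or lost, so little free motion is traded for vibration or back; the remaining +1.6 kcal/mol of the correction comes from zero-point energy and thermal enthalpy. Taking every class together, over 14,077 computed steps in which one molecule becomes another, none larger than 26 non-hydrogen atoms, the correction has a median of 0.0 kcal/mol, and four in five lie between -1.7 kcal/mol and +2.8 kcal/mol; for any such step of a class not counted here the electronic reaction energy stands as the estimate; margin 2.8 kcal/mol. Set apart as this class, 124 counted steps show a median correction of +2.7 kcal/mol, with +2.1 kcal/mol to +3.2 kcal/mol for four in five; the step told here stands inside that range. To estimate the reaction energy in free energy of a further step of this class, add 2.7 kcal/mol to its electronic reaction energy and allow 0.6 kcal/mol, as far as that range reaches from the median; what the margin covers is the correction's spread, not the error of a reaction energy. Worked on this step, the rule by the count of molecules keeps -46.7 kcal/mol; computed: -43.7 kcal/mol; 3.0 kcal/mol apart, outside the count's margin of 2.8 kcal/mol. With the class's median instead, -46.7 kcal/mol plus 2.7 kcal/mol makes -44.0 kcal/mol, 0.3 kcal/mol away from the computed -43.7 kcal/mol, inside the class's margin of 0.6 kcal/mol; on this step the class's rule is the closer of the two.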